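`COC[NH+:3](COC)[BH3-:1].[CH2:4]=[O:6]`

The question: what does exchanging the two methoxymethyl groups on N3 for two (methoxycarbonyl)methyl groups do to the step in which formaldehyde takes up two hydrogens from a boron-nitrogen compound?

Read the structures first. N3 carries H3 and is bonded to B1, and B1 carries H1. The methoxymethyl member starts from `[BH3-][NH+](COC)COC`, the (methoxycarbonyl)methyl member from `[BH3-][NH+](CC(=O)OC)CC(=O)OC`, and formaldehyde, `C=O`, is the partner in both. The methoxymethyl member runs as `COC[NH+:3](COC)[BH3-:1].[CH2:4]=[O:6]>>COC[N:3](COC)[BH2:1].[CH3:4][OH:6]`. H3-O6 and H1-C4 form, H3-N3 and B1-H1 break, and C4-O6 drops to a single bond. The varied groups stand on N3, an atom that loses a bond. Each group is joined to N3 through a methylene carbon. That carbon bears an ether oxygen in one member and the ester carbonyl carbon in the other.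

From these structures the forecaster reasoned that both groups would withdraw electrons from N3. It expected the ester group to pull harder than the ether oxygen. That pull should leave the hydrogen on B1 less hydridic and should make its transfer to C4 harder. The forecaster also reasoned that the ester carbonyl oxygen would stabilise the reactant through a contact with H3. That contact would have to be given up as H3 moved to O6. Both effects should point to a higher barrier for the (methoxycarbonyl)methyl member. The forecaster judged the size of the gap from the groups standing one carbon removed from N3.

The level is ωB97M-V/def2-TZVP//B3LYP-D3(BJ)/def2-SVP in the gas phase and the energies are given in electronic energy, unless something else is named; a barrier is counted from the separated molecules. On the direction of the effect, the blind forecast that the methoxymethyl member would have the lower barrier holds: the barrier in electronic energy above the separated molecules at ωB97M-V/def2-TZVP//B3LYP-D3(BJ)/def2-SVP in the gas phase for the methoxymethyl member, 3.7 kcal/mol, is lower than that for the (methoxycarbonyl)methyl member, 6.0 kcal/mol. The blind forecast of 2.0 kcal/mol for the gap by which the methoxymethyl member would lie below the other, both barriers taken in electronic energy above the separated molecules at ωB97M-V/def2-TZVP//B3LYP-D3(BJ)/def2-SVP in the gas phase, came out 0.3 kcal/mol too small, which counts as a hit. Read from one member to the other, the barrier in electronic energy above the separated molecules at ωB97M-V/def2-TZVP//B3LYP-D3(BJ)/def2-SVP in the gas phase of the methoxymethyl member lies 2.3 kcal/mol below that of the (methoxycarbonyl)methyl member.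

What remains is the transition state of each member, looked at from N3 outward. Bond orders are Wiberg bond orders in the IAO basis and charges are IAO charges, at B3LYP-D3(BJ)/def2-SVP. The transition state is early in both members.

At the atom that bears the varied groups, the breaking bond is H3-N3. Set against the new bond at C4, at the transition state of the methoxymethyl member, H3-N3 is less advanced than H1-C4, and at the transition state of the (methoxycarbonyl)methyl member, H3-N3 is less advanced than H1-C4. The boron side gives a second yardstick: B1-H1 is further along than H3-N3 at the transition state of the methoxymethyl member, and at the transition state of the (methoxycarbonyl)methyl member, H3-N3 is less advanced than B1-H1. Now the two bonds to H1 are set beside each other: at the transition state of the methoxymethyl member, B1-H1 and H1-C4 are about equally far along, and B1-H1 and H1-C4 are about equally far along at the transition state of the (methoxycarbonyl)methyl member. At O6, which receives H3, at the transition state of the methoxymethyl member, H3-O6 is less advanced than H1-C4, and at the transition state of the (methoxycarbonyl)methyl member, H1-C4 is further along than H3-O6. Beside the breaking bond at boron, at the transition state of the methoxymethyl member, H3-O6 is less advanced than B1-H1, and at the transition state of the (methoxycarbonyl)methyl member, H3-O6 is less advanced than B1-H1. The two bonds to H3 can be set side by side in one member: at the transition state of the (methoxycarbonyl)methyl member, H3-O6 and H3-N3 are about equally far along.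

Across the pair, the two members are about the same in the share of its change in bond order that H3-O6 has made, the share of its change in bond order that H1-C4 has made, the share of its change in bond order that H3-N3 has made, the share of its change in bond order that B1-H1 has made, the charge on H3, the charge on B1, the charge on H1 and the charge on C4, all at the transition state. What differs sits on the two atoms that H3 leaves and reaches. For the atom that bears the varied groups, the charge on N3 at the transition state of the (methoxycarbonyl)methyl member, -0.17 e, is more positive than that at the transition state of the methoxymethyl member, -0.21 e. For the atom that receives H3, the charge on O6 at the transition state of the (methoxycarbonyl)methyl member, -0.53 e, is more positive than that at the transition state of the methoxymethyl member, -0.56 e.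

As for the end of the step, the reaction energy in electronic energy between the separate, relaxed molecules of the two sides at ωB97M-V/def2-TZVP//B3LYP-D3(BJ)/def2-SVP in the gas phase for the (methoxycarbonyl)methyl member, -25.5 kcal/mol, is higher than that for the methoxymethyl member, -27.9 kcal/mol. The energies at the level of the geometry optimisation remain to be read. The barrier in electronic energy above the separated molecules at B3LYP-D3(BJ)/def2-SVP in the gas phase for the (methoxycarbonyl)methyl member, -1.1 kcal/mol, is higher than that for the methoxymethyl member, -5.1 kcal/mol.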